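Which groups sit on the reacting atoms of `C=CC[N:4]=[N+:5]=[N-:9].CN(C)/[CH:1]=[CH:8]/C#N>>C=CC[N:4]1[N:5]=[N:9][C@H:1](N(C)C)[C@H:8]1C#N`? C1 bears the dimethylamino group and C8 the cyano group, and these two carbons share one double bond. N4 bears the allyl group, N9 stands at the open end of the azide, and N5 lies between them.

The step drawn here, read from left to right, is a 1,3-dipolar cycloaddition of an azide to an alkene.

What must change? N4-C8 and N9-C1 are the two bonds that form, and they close a five-membered ring of N4, N5, N9, C1 and C8. C8-C1 and N4-N5 each drop to a single bond.

What should such a step cost, judging from the structures alone? The forecaster reasoned that the dimethylamino and cyano groups would polarise the alkene strongly. It expected the charges at the azide ends to suit those at the alkene carbons (probably a mistake, as the azide's nucleophilic end, N4, here meets the electron-rich C8), and that this pairing would bring the barrier somewhat below that of an azide adding to a plain alkene. The forecaster reasoned that trading two pi bonds for two sigma bonds would make the reaction exothermic. It expected the lost conjugation of the alkene to temper that release.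

How high is the barrier? Energies are given in electronic energy at ωB97M-V/def2-TZVP//B3LYP-D3(BJ)/def2-SVP in the gas phase and a barrier is counted from the separated molecules, unless something else is named. The calculation finds a barrier that comes to 26.1 kcal/mol above the separated molecules, in electronic energy at ωB97M-V/def2-TZVP//B3LYP-D3(BJ)/def2-SVP in the gas phase. The blind forecast of 15.5 kcal/mol for the barrier in electronic energy above the separated molecules at ωB97M-V/def2-TZVP//B3LYP-D3(BJ)/def2-SVP in the gas phase proved 10.6 kcal/mol too low.

What do the other kinds of energy make of the same saddle point? The first correction brings a barrier that comes to 26.8 kcal/mol above the separated molecules, in electronic energy with zero-point energy at ωB97M-V/def2-TZVP//B3LYP-D3(BJ)/def2-SVP in the gas phase. The step to enthalpy brings a barrier that comes to 26.1 kcal/mol above the separated molecules, in enthalpy at ωB97M-V/def2-TZVP//B3LYP-D3(BJ)/def2-SVP in the gas phase. The free energy of activation is the free energy of the saddle point minus that of the separated starting molecules in a chosen standard state. Its first form is a barrier that comes to 40.2 kcal/mol above the separated molecules, in free energy (harmonic, 1 atm) at ωB97M-V/def2-TZVP//B3LYP-D3(BJ)/def2-SVP in the gas phase. The treatment of the low modes gives a barrier that comes to 40.8 kcal/mol above the separated molecules, in free energy (low modes after Grimme, 1 atm) at ωB97M-V/def2-TZVP//B3LYP-D3(BJ)/def2-SVP in the gas phase. The other standard state gives a barrier that comes to 38.3 kcal/mol above the separated molecules, in free energy (harmonic, 1 M) at ωB97M-V/def2-TZVP//B3LYP-D3(BJ)/def2-SVP in the gas phase. With both changes comes a barrier that comes to 39.0 kcal/mol above the separated molecules, in free energy (low modes after Grimme, 1 M) at ωB97M-V/def2-TZVP//B3LYP-D3(BJ)/def2-SVP in the gas phase.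

How much does the method matter? On the geometries optimised at B3LYP-D3(BJ)/def2-SVP, the saddle point's and those of the minima on both sides, the barrier in electronic energy above the separated molecules in the gas phase comes to 20.7 kcal/mol at B3LYP-D3(BJ)/def2-SVP, 27.4 kcal/mol at B3LYP/6-31G(d), 25.0 kcal/mol at B3LYP-D3(BJ)/def2-TZVP, 22.5 kcal/mol at M06-2X/6-31G(d) and 26.1 kcal/mol at ωB97M-V/def2-TZVP. Taking the level of the geometries as the reference, from B3LYP-D3(BJ)/def2-SVP to B3LYP/6-31G(d)//B3LYP-D3(BJ)/def2-SVP the barrier, counted from the separated molecules, rises by 6.7 kcal/mol; both barriers are in electronic energy in the gas phase. Next, from B3LYP-D3(BJ)/def2-SVP to B3LYP-D3(BJ)/def2-TZVP//B3LYP-D3(BJ)/def2-SVP the barrier, counted from the separated molecules, rises by 4.3 kcal/mol; both barriers are in electronic energy in the gas phase. Then, from B3LYP-D3(BJ)/def2-SVP to M06-2X/6-31G(d)//B3LYP-D3(BJ)/def2-SVP the barrier, counted from the separated molecules, rises by 1.8 kcal/mol; both barriers are in electronic energy in the gas phase.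

What happens on leaving the gas phase? At B3LYP-D3(BJ)/def2-SVP, in electronic energy, a conductor-like polarizable continuum model of acetonitrile in place of the gas phase raises the barrier, counted from the separated molecules, by 4.7 kcal/mol. With the second model of that solvent, at B3LYP-D3(BJ)/def2-SVP, in electronic energy, the SMD (solvation model based on density) continuum model of acetonitrile in place of the gas phase raises the barrier, counted from the separated molecules, by 3.7 kcal/mol. For the other solvent, at B3LYP-D3(BJ)/def2-SVP, in electronic energy, a conductor-like polarizable continuum model of toluene in place of the gas phase raises the barrier, counted from the separated molecules, by 2.5 kcal/mol. With its second model, at B3LYP-D3(BJ)/def2-SVP, in electronic energy, the SMD (solvation model based on density) continuum model of toluene in place of the gas phase raises the barrier, counted from the separated molecules, by 1.8 kcal/mol.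

Where does the step lead? The path ends with a reaction energy of -11.0 kcal/mol between the minima at the two ends of the path, in electronic energy at ωB97M-V/def2-TZVP//B3LYP-D3(BJ)/def2-SVP in the gas phase. The calculation also gives a reaction energy of -3.6 kcal/mol between the minima at the two ends of the path, in electronic energy at B3LYP-D3(BJ)/def2-SVP in the gas phase. The two sides show a reaction energy of -19.7 kcal/mol between the separate, relaxed molecules of the two sides, in electronic energy at ωB97M-V/def2-TZVP//B3LYP-D3(BJ)/def2-SVP in the gas phase. The blind forecast of -30.0 kcal/mol for the reaction energy in electronic energy between the separate, relaxed molecules of the two sides at ωB97M-V/def2-TZVP//B3LYP-D3(BJ)/def2-SVP in the gas phase proved 10.3 kcal/mol too low.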